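`CCCCOc1c(OC)ccc(-c2n(C)[c:6](nn2)[O-:1])c1.c1cc(ccc1F)[CH2:2][Br:7]`

Bonds to make and break: O1-C2 forms, C2-Br7 breaks. Here is the reaction as drawn, labels on the reacting atoms:

`CCCCOc1c(OC)ccc(-c2n(C)[c:6](nn2)[O-:1])c1.c1cc(ccc1F)[CH2:2][Br:7]>>O(c1cc(ccc1OC)-c1nn[c:6]([O:1][CH2:2]c2ccc(F)cc2)n1C)CCCC.[Br-:7]`

The drawing shows an SN2 attack on an alkyl halide by an aryloxide.

Now a proper look at what is drawn. The substrate's ring is five-membered, with three nitrogens and two carbons. O1 sits on C6, and it carries the formal negative charge on the left of the arrow. The neighbours of C6 in the ring are two nitrogens, one of them bearing a methyl group. The other ring carbon holds a benzene ring with a butoxy and a methoxy group on adjacent positions. On the other partner, C2 is a methylene carbon bonded to Br7 and to a benzene ring with fluorine para to it. On the right of the arrow, O1 is bonded to both C6 and C2, and Br7 stands alone as bromide, with the negative charge.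

Questions to keep in view. How long are the forming and breaking bonds at the saddle point? What angle do O1, C2 and Br7 make there? Does C6-O1, drawn single on both sides, show anything? Which partner gives up charge? How large is the barrier?

Lengths: the transition state has 2.05 Å for O1-C2 and 2.49 Å for C2-Br7 at the saddle point. For scale, I keep the two drawn bonds beside those numbers: C2-Br7 at 1.99 Å at the path's start, and O1-C2 at 1.45 Å at the path's product end.

Angle: the optimised structure shows O1-C2-Br7 at 166° at the transition state.

A note on terms: GFN2-xTB provided both the charges and the Wiberg bond orders.

For the two bonds that change as drawn, the saddle point carries O1-C2 with a bond order of 0.29 in the transition structure and C2-Br7 with a bond order of 0.47. On the substrate's side, the bond from the ring to the attacking oxygen comes out with C6-O1 with a bond order of 1.32.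

Next, the electrons. In the calculation, the substrate has given up charge at the saddle point, and the fluorobenzyl bromide has taken up charge at the saddle point.

That leaves the height, and the convention for it: counting starts at the complex of the two partners, with gas-phase free energy (298 K, 1 atm, low modes after Grimme), save where noted.

Both geometries and energies were produced by a neural network potential, OrbMol v2.

For this step the computation returns a 14.3 kcal/mol barrier. A single starting conformer stands behind the barrier. The potential mimics ωB97M-V/def2-TZVPD.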